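Two bonds have to be made in `CC[N:4]=[N+:9]=[N-:3].C[C:1](C)=[CH2:6]>>CC[N:4]1[N:9]=[N:3][CH2:6][C:1]1(C)C`: N4-C1 and N3-C6. No bond breaks as drawn; N4-N9 drops to a single bond, and C1-C6 drops to a single bond. I read a scheme like this atom by atom, so I take the partners in turn. The left-hand one is ethyl azide, a chain of three nitrogens on an ethyl group. N4 carries the ethyl group, N9 in the middle carries the formal plus charge, and N3 at the outer end carries the formal minus charge. The right-hand one is isobutene. C1 carries two methyl groups, C6 is the methylene end, and the two are joined by the double bond.

Now the product. N4 keeps its ethyl group and is bonded to C1, and N3 is bonded to C6. C1 and C6 stay joined to each other, so the nitrogen chain and the two alkene carbons close a ring of five atoms, running N4, N9, N3, C6, C1. C1 keeps both methyl groups and becomes a ring carbon next to N4; C6 becomes the ring methylene next to N3. The formal charges on N9 and N3 are gone, and the product as drawn carries none. So the ethyl-bearing nitrogen ends up on the carbon with the two methyl groups, and the charged outer nitrogen ends up on the methylene end. This is one step: N4-C1 and N3-C6 form in the same step, and at the transition state the reacting atoms form a ring of five atoms. How high is the pass at that transition state?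

Each number in a solvent rests on single points at the gas-phase geometries, in electronic energy at B3LYP-D3(BJ)/def2-SVP, and is set against the gas phase; the barrier is counted from the complex of the two partners; up to 0.5 kcal/mol counts as about the same. For this step the calculation gives a barrier of 19.8 kcal/mol in the gas phase. The conductor-like model raises the barrier by 0.3 kcal/mol in acetonitrile and raises it by 0.2 kcal/mol in toluene: both count as about the same as in the gas phase. SMD lowers the barrier by 0.1 kcal/mol in acetonitrile and lowers it by 0.3 kcal/mol in toluene: both count as about the same as in the gas phase. The conductor-like model and SMD lie within 0.5 kcal/mol of each other in the barrier, for each solvent. Charges are IAO charges. The labelled atoms are N4, N9 and N3, the three nitrogens of the azide, and C1 and C6, the two alkene carbons; at them N4-C1 and N3-C6 form, N4-N9 and C1-C6 each drop to a single bond, and N9-N3 is drawn as a double bond on both sides. Signs aside, the labelled atoms bear 0.24 e less charge at the transition state than at the reactant end of the path. Take 100 steps computed alike whose labelled atoms bear over 0.10 e less charge, signs aside, at the transition state: acetonitrile in the conductor-like model lowers the barrier in 31 of them, leaves it about the same in 36 and raises it in 33; this step is among the 36 with about the same barrier; in SMD acetonitrile leaves this step's barrier about the same.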